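Before any number is quoted, what do the drawn structures say? The diene `[CH:1]1=[CH:2]C2([CH:5]=[CH:8]1)CC2` is a five-membered ring whose saturated carbon is also a corner of a cyclopropane; that spiro carbon is bonded to both C2 and C5, the two ends of the diene. The partner `[CH2:4]=[CH:3]C#N` carries a cyano group on C3, while C4 is a plain methylene end. Two bonds form, C2-C4 and C5-C3, and the reacting atoms make a ring of six atoms at the exo transition state. C2-C1, C8-C5 and C4-C3 each drop to a single bond, and C1-C8 rises to a double bond. The product is `N#C[C@H]1C[C@@H]2C=C[C@H]1C21CC1`.

How high is the saddle point, and against what is it counted? A convention has to be fixed: barriers are counted from the separated molecules; unless something else is named they are given in electronic energy, in the gas phase, at ωB97M-V/def2-TZVP//B3LYP-D3(BJ)/def2-SVP. On that footing the calculation finds a 14.9 kcal/mol barrier in electronic energy above the separated molecules at ωB97M-V/def2-TZVP//B3LYP-D3(BJ)/def2-SVP in the gas phase.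

What does the vibrational ground state do to this value? With it included, the climb comes out as a 16.7 kcal/mol barrier in electronic energy with zero-point energy above the separated molecules at ωB97M-V/def2-TZVP//B3LYP-D3(BJ)/def2-SVP in the gas phase. And the thermal terms? They lead to a 15.8 kcal/mol barrier in enthalpy above the separated molecules at ωB97M-V/def2-TZVP//B3LYP-D3(BJ)/def2-SVP in the gas phase.

What does a rate expression ask for? The free energy of activation is the difference in free energy between the transition state and the chosen starting point. For this step the computed value is a 29.4 kcal/mol barrier in free energy (harmonic, 1 atm) above the separated molecules at ωB97M-V/def2-TZVP//B3LYP-D3(BJ)/def2-SVP in the gas phase. Does the handling of the softest vibrations matter? Treated the other way, they leave a 29.5 kcal/mol barrier in free energy (low modes after Grimme, 1 atm) above the separated molecules at ωB97M-V/def2-TZVP//B3LYP-D3(BJ)/def2-SVP in the gas phase. Which standard state is meant? At the other one, the harmonic result is a 27.5 kcal/mol barrier in free energy (harmonic, 1 M) above the separated molecules at ωB97M-V/def2-TZVP//B3LYP-D3(BJ)/def2-SVP in the gas phase.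

One question remains: from where is the count taken, now that two molecules meet ahead of the saddle point? Seen from the complex of the two partners, the same saddle point stands as a 20.1 kcal/mol barrier in electronic energy above the complex of the two partners at ωB97M-V/def2-TZVP//B3LYP-D3(BJ)/def2-SVP in the gas phase. In free energy, the optimised complex faces a 23.8 kcal/mol barrier in free energy (harmonic, 1 atm) above the complex of the two partners at ωB97M-V/def2-TZVP//B3LYP-D3(BJ)/def2-SVP in the gas phase. How far apart do the two zeros lie at the level of the geometries? There, counted from the complex of the two partners the barrier in electronic energy at B3LYP-D3(BJ)/def2-SVP in the gas phase is 6.9 kcal/mol higher than counted from the separated molecules. One caution: in a basis of this size each partner borrows the other's basis functions once the two are close, which lowers the complex and the transition state by a few kcal/mol against the separated molecules (basis-set superposition).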